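`c1ccc([C:3](=[O:4])[SiH3:6])cc1>>c1ccc([C:3][O:4][SiH3:6])cc1`

`CC(C)(C)[C:3](=[O:4])[SiH3:6]>>CC(C)(C)[C:3][O:4][SiH3:6]`

As drawn, from left to right, either reaction is a 1,2-shift of silicon from carbon to oxygen in an acylsilane.

The same three atoms do the work in both reactions: the carbonyl carbon C3, its oxygen O4 and the silicon Si6, which carries three hydrogens. In each starting molecule, C3 has a double bond to O4 and a single bond to Si6. In both reactions, Si6-C3 breaks, Si6-O4 forms, and C3-O4 drops to a single bond. One group is changed, and it sits directly on C3, an atom that gives up its bond to silicon. The phenyl member has a benzene ring there, joined through one ring carbon. The tert-butyl member has a carbon bearing three methyl groups there. Each product is a carbene. Its C3 carries two bonds, one to the changed group and one to O4, and O4 links C3 to Si6.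

A barrier means, for both members, the height above the reactant at its lowest located minimum; at 1.0 kcal/mol or less a gap counts as too close to call; both kinds of energy are computed on one set of geometries, optimised at B3LYP-D3(BJ)/def2-SVP, with the harmonic frequencies from there; all barriers here come from one level, B3LYP-D3(BJ)/def2-SVP, in the gas phase; zero-point-corrected means that the zero-point energy of the harmonic vibrations is added to the electronic energy.

In electronic energy the barrier is 35.0 kcal/mol for the phenyl member and 37.7 kcal/mol for the tert-butyl member, a gap of 2.7 kcal/mol with the phenyl member as the lower.

The phenyl member comes to a barrier of 34.7 kcal/mol in the zero-point-corrected energy, the tert-butyl member to one of 37.1 kcal/mol; the phenyl member's is the lower by 2.4 kcal/mol.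

From electronic energy to the zero-point-corrected energy the phenyl member's barrier moves by -0.3 kcal/mol and the tert-butyl member's by -0.6 kcal/mol; the tert-butyl member's barrier less the phenyl member's makes a gap of +2.7 kcal/mol before the change and of +2.4 kcal/mol after, a move of 0.3 kcal/mol.

With 98 pairs of 80 reactions of this class counted, by size, the median move is 1.0 kcal/mol for a barrier and 0.1 kcal/mol for a gap, and eight gaps of ten move by 0.2 kcal/mol or less; of the 60 pairs whose gap is called in electronic energy, the order in the zero-point-corrected energy is the same in 59, the reverse in none and too close to call in 1; the count takes in this pair too.

Turning to a further pair of the class, take the gap in electronic energy as the estimate of the gap in the zero-point-corrected energy, usually to within 0.2 kcal/mol; a barrier by itself moves by 1.0 kcal/mol in the median, at least twice as far as a gap (0.1 kcal/mol); these numbers leave aside how near the harmonic treatment comes to the truth.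

Here the gap moves by 0.3 kcal/mol, which is beyond the allowance of 0.2 kcal/mol; the order of the two holds, with the phenyl member the lower in electronic energy as in the zero-point-corrected energy.

How often such an estimate holds was counted on some computed cases of the class; for further cases it may hold less often.

Outside that comparison, on the same geometries, the more reliable ωB97M-V/def2-TZVP gives electronic barriers of 28.3 kcal/mol for the phenyl member and 30.2 kcal/mol for the tert-butyl member.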